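`CC(C)[C:7]([C:8]1=[C:2]([CH3:4])CCC1)=[O:1]>>CC(C)/[C:7](=[C:8]1\CCC[C:2]1=[CH2:4])[OH:1]`

`N#Cc1ccc([C:7]([C:8]2=[C:2]([CH3:4])CCC2)=[O:1])cc1>>N#Cc1ccc(/[C:7](=[C:8]2\CCC[C:2]2=[CH2:4])[OH:1])cc1`

As drawn, from left to right, either reaction is a [1,5] sigmatropic shift of hydrogen from a methyl group, cis to the carbonyl group, to the oxygen of an enone or enal, giving a dienol.

One group differs between the two reactants: the substituent on C7 is an isopropyl group in the isopropyl member and a 4-cyanophenyl group in the 4-cyanophenyl member. In the 4-cyanophenyl member, a benzene ring is bonded to C7 through one ring carbon, with the cyano group para to that carbon. Everything else is common to both. Each molecule is a ketone built on a cyclopentene ring, five ring atoms with one carbon-carbon double bond. Now the labels, for my later self: C7 is the carbonyl carbon, double-bonded to O1 and singly bonded to C8. C8 and C2 are the two alkene carbons of the ring, and C2 carries the methyl carbon C4, which holds H4. In both members H4 passes from carbon to oxygen: the H4-C4 bond breaks and the H4-O1 bond forms. In the same step, C4-C2 rises to a double bond, C8-C7 rises to a double bond, C2-C8 drops to a single bond and C7-O1 drops to a single bond. So the varied group is attached directly to C7, a reacting atom whose bonds to O1 and C8 both change order, while neither bond to H4 involves C7. Each product is an enol at C7, which bears the hydroxyl group and the varied group, and C4 is now a methylene end on the ring.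

The two barriers have the same kind of zero: the reactant at its lowest located minimum; electronic energy and the level B3LYP-D3(BJ)/def2-SVP apply to every barrier here; gaps of 1.0 kcal/mol or less are left uncalled; both media use one set of geometries, optimised in the gas phase.

The isopropyl member's barrier stands at 29.2 kcal/mol and the 4-cyanophenyl member's at 26.8 kcal/mol in the gas phase; between the two lies a gap of 2.4 kcal/mol, the 4-cyanophenyl member being the lower.

In a conductor-like polarizable continuum model of acetonitrile one finds a barrier of 30.5 kcal/mol for the isopropyl member and of 28.0 kcal/mol for the 4-cyanophenyl member: the two lie 2.5 kcal/mol apart, and the 4-cyanophenyl member has the lower barrier.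

The change from the gas phase to the conductor-like model of acetonitrile moves the isopropyl member's barrier by +1.3 kcal/mol and the 4-cyanophenyl member's by +1.2 kcal/mol; the 4-cyanophenyl member's barrier less the isopropyl member's makes a gap of -2.4 kcal/mol before the change and of -2.5 kcal/mol after, a move of 0.1 kcal/mol.

Over 93 counted pairs, made of 86 reactions of this class, 1.1 kcal/mol is the median size of a barrier's move and 0.1 kcal/mol that of a gap's; eight of ten gaps move by 0.4 kcal/mol or less; counted over the 36 pairs whose gap is called in the gas phase: the same order in the conductor-like model of acetonitrile in 30, the other order in none, too close to call in 6; this pair is among those counted.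

For a further pair of this class, the gap in the gas phase stands for the gap in the conductor-like model of acetonitrile, give or take 0.4 kcal/mol in eight cases of ten; against a gap's 0.1 kcal/mol, a barrier's own median move is 1.1 kcal/mol: twice as much or more; these numbers leave aside how near the continuum model comes to the truth.

This pair's own move of the gap, 0.1 kcal/mol, lies within the 0.4 kcal/mol that covers eight cases of ten; the 4-cyanophenyl member has the lower barrier in the gas phase and in the conductor-like model of acetonitrile alike: the order holds.

How often such an estimate holds was counted on some computed cases of the class; for further cases it may hold less often.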